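`C[C@@H:7]1[CH:8]=[C:9](C(F)F)[CH2:3][C:1](=O)[O:5]1`

How high is the barrier for this ring to throw out carbon dioxide, and how far does that height differ from one surrounding to another?

Start with the bonds. C3-C1 and C7-O5 are the two that break in `C[C@@H:7]1[CH:8]=[C:9](C(F)F)[CH2:3][C:1](=O)[O:5]1>>C/[CH:7]=[CH:8]/[C:9](C(F)F)=[CH2:3].O=[C:1]=[O:5]`, and no atoms that were apart become bonded. Walk round the reactant, `C[C@@H:7]1[CH:8]=[C:9](C(F)F)[CH2:3][C:1](=O)[O:5]1`, to see where they lie. O5 is bonded to C7, which carries the methyl group. C7 is bonded to C8, C8 is double-bonded to C9, and C9 carries the difluoromethyl group. C9 is bonded to the methylene carbon C3, C3 to the carbonyl carbon C1, and C1 back to O5. That makes a ring of six atoms. The two breaking bonds flank O5-C1, so that piece of the ring comes away whole.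

C1 keeps its carbonyl oxygen and O5, and that unit leaves as `O=[C:1]=[O:5]`, in which O5-C1 rises to a double bond. The other four ring atoms, C3, C9, C8 and C7, stay joined in a chain, `[CH2:3]=[C:9](/[CH:8]=[CH:7]/C)C(F)F`. In that diene C3-C9 rises to a double bond, C8-C7 rises to a double bond, and C9-C8 drops to a single bond. The electron book-keeping runs round the ring: the pair of C7-O5 goes into C8-C7, the second pair of C9-C8 goes into C3-C9, and the pair of C3-C1 goes into O5-C1. Three pairs shift and no hydrogen moves: C3 keeps its two hydrogens and becomes the methylene end of the diene. C7 is a stereocentre in the reactant and a double-bond carbon in the diene, where its methyl group and C9 stand trans across C8-C7 as drawn. The methyl group stays on C7 and the difluoromethyl group stays on C9.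

The question now is the height of the pass between the ring and these two fragments.

Each number in a solvent rests on single points at the gas-phase geometries, in electronic energy at B3LYP-D3(BJ)/def2-SVP, and is set against the gas phase; the barrier is counted from the minimum at the reactant end of the path; up to 0.5 kcal/mol counts as about the same. For this step the calculation gives a barrier of 36.9 kcal/mol in the gas phase. With the conductor-like model, acetonitrile lowers the barrier by 2.2 kcal/mol; toluene lowers it by 1.1 kcal/mol. With SMD, acetonitrile lowers the barrier by 1.7 kcal/mol; toluene lowers it by 0.7 kcal/mol. For each solvent the two continuum models, the conductor-like one and SMD, give barriers within 0.5 kcal/mol of each other. Charges are IAO charges. The labelled atoms are, as drawn, C1, C3, O5, C7, C8 and C9, the atoms of the reactant's ring: C3-C1 and C7-O5 break, C3-C9, C8-C7 and O5-C1 rise to double bonds, and C9-C8 drops to a single bond. The labelled atoms bear 0.17 e more charge, whatever its sign, at the transition state than at the reactant end of the path. Of every 100 steps computed alike whose labelled atoms bear over 0.10 e more charge, signs aside, at the transition state, acetonitrile in the conductor-like model lowers the barrier in 64, leaves it about the same in 20 and raises it in 16: this step is one of the 64 with the lower barrier; in SMD acetonitrile lowers this step's barrier.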